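`FC(F)(F)[C:2]1=[C:6](c2ccccn2)[CH2:5][C:8](=[O:9])[CH2:4]1`

The eye of someone who sees only the structures goes first to the ketone carbon C8 in `FC(F)(F)[C:2]1=[C:6](c2ccccn2)[CH2:5][C:8](=[O:9])[CH2:4]1>>[O+:9]#[C-:8].FC(F)(F)[C:2]([C:6](c1ccccn1)=[CH2:5])=[CH2:4]`. C8 carries O9 and is bound to the two methylene carbons C4 and C5. These stand in a five-membered ring with C2 and C6, which share a double bond. C2 bears the trifluoromethyl group and C6 bears a pyridyl ring. As drawn, from left to right, this step is a cheletropic loss of carbon monoxide from a cyclic ketone to a diene. As drawn, C5-C8 and C4-C8 break. C5-C6 rises to a double bond, C2-C4 rises to a double bond, and C6-C2 drops to a single bond. C8 and O9 leave as carbon monoxide.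

The forecaster reasoned that the new pi system would gain nothing until both bonds to C8 had stretched a great deal, and it concluded that this stretching would fix the barrier. The forecaster expected the two cleavages to be unequal. It argued that the pyridyl ring on C6 would delocalize the pi character developing at C5, and that C5-C8 would therefore be the more stretched bond at the transition state. The trifluoromethyl group on C2 should stabilize the adjacent position only weakly and inductively, so C4-C8 should be the less stretched of the two. The forecaster reasoned that the product side would lie above the reactant side, and that the transition state would therefore lean toward the product. It judged that neither bond would be close to separation at that point, and it concluded that the transition state would be central.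

Now to the calculation, where what follows is electronic energy at B3LYP-D3(BJ)/def2-TZVP on geometries from B3LYP-D3(BJ)/def2-SVP in the gas phase wherever nothing else is named, with each barrier counted from the minimum at the reactant end of the path. For the cost of the step, the calculation finds a barrier in electronic energy above the minimum at the reactant end of the path at B3LYP-D3(BJ)/def2-TZVP//B3LYP-D3(BJ)/def2-SVP in the gas phase that comes to 52.1 kcal/mol. The blind forecast of 49.0 kcal/mol for the barrier in electronic energy above the minimum at the reactant end of the path at B3LYP-D3(BJ)/def2-TZVP//B3LYP-D3(BJ)/def2-SVP in the gas phase came out 3.1 kcal/mol too low. Over the whole step there is a reaction energy of 25.8 kcal/mol in electronic energy between the minima at the two ends of the path at B3LYP-D3(BJ)/def2-TZVP//B3LYP-D3(BJ)/def2-SVP in the gas phase. The structure at the top of the climb has a single imaginary frequency of 463i cm-1. Of the stretching of the two breaking bonds in the imaginary mode, C5-C8 makes up 55%.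

Attention turns next to the bond on the side of the pyridyl ring. The optimised geometries have C5-C8 at 1.53 Å at the reactant end of the path and C5-C8 at 2.11 Å at the transition state. The forecast of 2.30 Å for C5-C8 came out 0.19 Å too long. On the side of the trifluoromethyl group, the computed structures show C4-C8 at 1.53 Å at the reactant end of the path and C4-C8 at 2.18 Å at the transition state. The forecast of 2.05 Å for C4-C8 came out 0.13 Å too short, which counts as a hit. Read side by side, C5-C8 at the transition state, 2.11 Å, is shorter than C4-C8, 2.18 Å.

How far the bonds have changed is read from their bond orders, and the charges are IAO charges and the bond orders are of Wiberg's kind, in the IAO basis, at B3LYP-D3(BJ)/def2-SVP. The bond order of C5-C8 at the transition state, 0.41, and that of C4-C8, 0.36, are about the same. The two ring bonds that become double in the diene show a C5-C6 bond order of 1.40 at the transition state and a C2-C4 bond order of 1.44. The bond between them has a C6-C2 bond order of 1.33, and the departing carbonyl group has a C8-O9 bond order of 2.30. At the ketone carbon the path passes through C8 with a charge of 0.39 e at the reactant end of the path and C8 with a charge of 0.22 e at the transition state. The methylene carbon next to C6 has C5 with a charge of -0.30 e at the reactant end of the path and C5 with a charge of -0.25 e at the transition state. The methylene carbon next to C2 has C4 with a charge of -0.30 e at the reactant end of the path and C4 with a charge of -0.26 e at the transition state.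

The path has a single stage, and the step has a synchronicity of 0.97 at the transition state. At the transition state, C4-C8 and C5-C8 are about equally far along. C5-C8 has covered 58% of the way to its product bond order at the transition state, and C4-C8 has covered 62% of the way to its product bond order. On average the two breaking bonds stand at 60% of their change in bond order. As for where the transition state stands on the path, the blind forecast that the transition state would be central does not hold: the transition state is late.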